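Can you walk me through this step, `[CH:2]#[N+:4][CH2-:3].FC(F)[C:1]1=[CH:8]CCCC1>>FC(F)[C@:1]12CCCC[C@H:8]1[CH2:3][N:4]=[CH:2]2`, from the structures to the energies?

Gladly, and we begin with the bonds. Two bonds have to be made, C2-C1 and C3-C8, and no drawn connection between atoms has to break outright. C1-C8, the double bond of the ring, drops to a single bond, and the C2-N4 triple bond drops to a double bond.

Now read the partners atom by atom. In `[CH:2]#[N+:4][CH2-:3]`, C2 carries one hydrogen and is triply bonded to N4. N4 carries the formal positive charge, and C3, a methylene end with two hydrogens, carries the formal negative charge. The other partner, `FC(F)[C:1]1=[CH:8]CCCC1`, is a six-membered carbon ring with one double bond. That double bond joins C1 and C8; C1 bears the difluoromethyl group and C8 bears a hydrogen. The other four ring atoms are plain methylene carbons.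

So C2 and C3, the two ends of the chain through N4, each find a partner in the double bond. N4 keeps its neighbours C2 and C3, and the formal charges on N4 and C3 are gone in the product. In the drawn product, a five-membered ring with one carbon-nitrogen double bond shares an edge with the six-membered ring. C1 ends up bonded to C2 and C8 and still carries the difluoromethyl group.

As drawn, from left to right, this step is a 1,3-dipolar cycloaddition of a nitrile ylide to an alkene.

To follow this step we need to agree on what the numbers mean. Here the level is B3LYP-D3(BJ)/def2-SVP in the gas phase, energies are told in electronic energy and a barrier is measured from the complex of the two partners, save where something else is named, and the charges are IAO charges and the bond orders are of Wiberg's kind, in the IAO basis.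

On the climb, watch the atom pairs C2 with C1 and C3 with C8: 26% into the stretch of the path in which the bonds change, the electronic energy at B3LYP-D3(BJ)/def2-SVP in the gas phase stands at 12.5 kcal/mol above the complex of the two partners; C2-C1 is 2.43 Å long (bond order 0.16), C3-C8 is 2.59 Å long (0.17).

Where does the transition state lie on this path? 35% of the stretch of the path in which the bonds change lies before the transition state.

How high is it? The calculation gives a barrier of 13.2 kcal/mol at B3LYP-D3(BJ)/def2-SVP in the gas phase, in electronic energy, above the complex of the two partners. Beside it stands a barrier of 14.9 kcal/mol at ωB97M-V/def2-TZVP//B3LYP-D3(BJ)/def2-SVP in the gas phase, in electronic energy, above the complex of the two partners.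

How far have the bond changes come at that saddle point? Judged by how far the bond changes have come at the transition state, 26% on average (under 40% early, over 60% late), the transition state is early; the per cent of the stretch says where it lies on the way, which is another measure.

The path has a single stage.

Now look again at C2 with C1 and at C3 with C8: 75% into the stretch of the path in which the bonds change, the electronic energy at B3LYP-D3(BJ)/def2-SVP in the gas phase stands at 14.3 kcal/mol below the complex of the two partners; C2-C1 is 1.89 Å long (bond order 0.76), C3-C8 is 2.04 Å long (0.79).

At 75% of that stretch the path is not yet at its end: the energy there lies 46.7 kcal/mol above the minimum at the product end of the path. The step as a whole carries a -61.0 kcal/mol reaction energy at B3LYP-D3(BJ)/def2-SVP in the gas phase, in electronic energy, between the minima at the two ends of the path. B3LYP-D3(BJ)/def2-SVP puts this step's reaction energy too high: on the same geometries ωB97M-V/def2-TZVP gives -68.6 kcal/mol.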